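The bonds to be made and broken can be read from the labelled atoms of `C[C:1](=[O:2])[C:3](c1ccco1)=[C:9]=[O:7].FC(F)(F)[CH:5]=[O:10]>>C[C:1]1=[C:3](c2ccco2)[C:9](=[O:7])[O:10][C@@H:5](C(F)(F)F)[O:2]1`. The step drawn here, read from left to right, is a [4+2] cycloaddition of an alpha-oxoketene with a carbonyl compound to a 1,3-dioxin-4-one. Two bonds form, O2-C5 and C9-O10, and no pair of atoms linked on the left comes apart on the right.

The molecule on the left is the alpha-oxoketene. Its chain of four reacting atoms runs from the ketone oxygen O2 through the carbonyl carbon C1 and on through C3 to the ketene carbon C9. C1 carries a methyl group beside O2. C3 carries a furan ring, attached through the ring carbon next to the ring oxygen, and is doubly bonded to C9. C9 lies between C3 and its own oxygen O7 in the cumulated ketene unit. The partner is trifluoroacetaldehyde, with two reacting atoms: the carbonyl carbon C5, which bears one hydrogen and the trifluoromethyl group, and the carbonyl oxygen O10.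

The ketone oxygen O2 bonds to the aldehyde carbon C5, and the aldehyde oxygen O10 bonds to the ketene carbon C9. C5-O10 drops to a single bond. O2-C1 drops to a single bond, and so does C3-C9. C1-C3 rises to a double bond.

The product holds a new six-membered ring with two oxygens in it, closed by the two new bonds. C5 now bears O2, O10, hydrogen and the trifluoromethyl group, and is drawn as one stereocentre. C9 is now an ester carbonyl carbon, bearing O7 and O10. The methyl group and the furan ring stand on the new carbon-carbon double bond.

Both barriers are electronic energies in the gas phase, counted from the complex of the two partners, on geometries from B3LYP-D3(BJ)/def2-SVP. From the separated molecules this step's barrier at B3LYP-D3(BJ)/def2-SVP reads -0.5 kcal/mol: the minus sign means that the saddle point lies below them; they first bind to a complex 7.8 kcal/mol below them, and from that complex the barriers here are counted. The depth of the complex is no sharp number here: in a double-zeta basis close partners borrow each other's basis functions, and that lowers both the complex and the transition state by a few kcal/mol against the separated molecules. 7.3 kcal/mol at B3LYP-D3(BJ)/def2-SVP, 10.0 kcal/mol at ωB97M-V/def2-TZVP: this step's barrier moves by +2.7 kcal/mol between the two. That move has a median of +3.2 kcal/mol in its class (248 steps computed alike) and runs from +2.1 kcal/mol to +3.8 kcal/mol in eight of ten: this step lies inside that span. A next step of this class computed alike: its barrier at B3LYP-D3(BJ)/def2-SVP plus the class's median, give or take 1.1 kcal/mol, is what to expect at ωB97M-V/def2-TZVP: it held in eight of ten or more of these steps. For this step too the sum came within the allowance: 10.5 kcal/mol, 0.5 kcal/mol from its barrier at ωB97M-V/def2-TZVP; without the median added the miss is 2.7 kcal/mol; this step is itself among the 248 steps counted.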